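Take the bonds to make and break by their atom labels in `[H]/N=[C:7](\[NH2:9])[CH2:8][C:1](=C)C>>N=[C:7]=[CH2:8].C=[C:1](C)[NH2:9]`. In this step a carbon-nitrogen bond forms, a carbon-carbon bond breaks, a carbon-nitrogen bond breaks and a carbon-carbon single bond becomes a double bond; the steps of its class, steps that start from one molecule, taken from two public data sets and computed anew, all share this pattern of bonds between the same elements. Of a structure only the changing bonds, and which of them have an atom in common, decide on membership; 10 non-hydrogen atoms is the largest member's size. The starting material is a single open-chain amidine. C7 is its amidine carbon: it carries a double bond to an imine nitrogen that bears one hydrogen, a single bond to N9 and a single bond to C8. N9 is an amino nitrogen with two hydrogens. C8 is a methylene carbon, the link between C7 and C1. C1 is an alkene carbon with a methyl group and a double bond to a terminal methylene. N9 has to trade C7 for C1 as its carbon partner: C1-N9 forms and C7-N9 breaks. C8-C1 breaks as well, and C8-C7 rises to a double bond. At the saddle point C1, C8, C7 and N9 are the four atoms of a ring. The step gives two molecules. One is a ketenimine, with C7 now doubly bonded to both C8 and the imine nitrogen. The other is an enamine, in which C1 now bears N9 in place of C8. The geometries come from B3LYP-D3(BJ)/def2-SVP; the barriers, electronic energies in the gas phase, count from the minimum at the reactant end of the path. This step's barrier reads 94.1 kcal/mol at B3LYP/def2-SVP and 93.6 kcal/mol at B3LYP-D3(BJ)/def2-SVP, a move by -0.5 kcal/mol. For that change the class's median is -0.5 kcal/mol over 419 steps computed alike; eight of ten lie between -1.5 kcal/mol and +0.1 kcal/mol; this step lies inside that span. The class's median move is small, -0.5 kcal/mol, so it is the allowance that counts; what carries over to a next step computed alike is the barrier at B3LYP/def2-SVP plus the class's median, with an allowance of 1.0 kcal/mol, as an estimate of the barrier at B3LYP-D3(BJ)/def2-SVP: it held in eight of ten or more of these steps. If nothing is added, this step's barrier at B3LYP/def2-SVP is 0.5 kcal/mol off the one at B3LYP-D3(BJ)/def2-SVP; once the median is added the distance is 0.0 kcal/mol (the sum: 93.6 kcal/mol): within the allowance. This step belongs to the 419 steps counted.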